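`Br[c:4]1[cH:3][cH:6]o[cH:8]1.FC[CH:9]=[O:2]`

You asked: what happens in this furan and aldehyde reaction when the bromo group on C4 is exchanged for a methoxy group?

Let us begin with what the drawings show. The bromo member is `Br[c:4]1[cH:3][cH:6]o[cH:8]1.FC[CH:9]=[O:2]>>FC[C@H:9]1[C@@H:8]2O[C@@H:6]([CH:3]=[C:4]2Br)[O:2]1`, and the methoxy member is `CO[c:4]1[cH:3][cH:6]o[cH:8]1.FC[CH:9]=[O:2]>>CO[C:4]1=[CH:3][C@@H:6]2O[C@H:8]1[C@H:9](CF)[O:2]2`. Each furan carries its group on C4, and C4 is bonded to C3 and C8. C4 itself gains no new bond. Its neighbour C8 closes onto C9 of the aldehyde, and at the other end of the furan C6 closes onto O2. Two bonds form, C8-C9 and C6-O2. In the product C4-C3 is drawn as a double bond, and C9-O2 drops to a single bond.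

The forecaster reasoned that a methoxy group on C4 would push electron density onto C8. It reasoned that C8 would then be the most nucleophilic site of the furan, and it thought the match with the electrophilic carbon C9 would be good. The forecaster thought the bromo group would be a feeble donor at best. It expected a less nucleophilic furan in that member, and it expected no such polar help at the transition state. The forecaster expected the methoxy member to have the lower barrier, and it also guessed the size of the gap.

Unless something else is named, an energy here is an electronic energy at ωB97M-V/def2-TZVP on geometries from B3LYP-D3(BJ)/def2-SVP in the gas phase and a barrier is counted from the separated molecules. The blind forecast that the methoxy member would have the lower barrier holds: the barrier in electronic energy above the separated molecules at ωB97M-V/def2-TZVP//B3LYP-D3(BJ)/def2-SVP in the gas phase for the methoxy member, 15.9 kcal/mol, is lower than that for the bromo member, 20.3 kcal/mol. In the calculation, the barrier in electronic energy above the separated molecules at ωB97M-V/def2-TZVP//B3LYP-D3(BJ)/def2-SVP in the gas phase of the bromo member lies 4.4 kcal/mol above that of the methoxy member. As for the size of that gap, the blind forecast of 3.0 kcal/mol for the gap by which the methoxy member would lie below the other, both barriers taken in electronic energy above the separated molecules at ωB97M-V/def2-TZVP//B3LYP-D3(BJ)/def2-SVP in the gas phase, came out 1.4 kcal/mol too small, which counts as a hit.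

Now go to the two transition states, and judge for yourself how they compare. In both members the reacting atoms form a ring of six atoms there, endo in shape. Begin at C8, the atom next to the changed group. The bond to ask about there is C8-C9. In the optimised structures, C8-C9 at the transition state of the methoxy member, 1.82 Å, is shorter than that bond at the transition state of the bromo member, 1.86 Å. Then turn to the other end of the furan, where C6-O2 closes. The two saddle points show C6-O2 at 2.05 Å at the transition state of the methoxy member and C6-O2 at 2.02 Å at the transition state of the bromo member.

How far has each bond come? The bond orders are of Wiberg's kind, in the IAO basis, at B3LYP-D3(BJ)/def2-SVP. At the transition state of the methoxy member, C6-O2 is less advanced than C8-C9, and C8-C9 is further along than C6-O2 at the transition state of the bromo member. Setting the members side by side, the two members are about the same in the share of its change in bond order that C8-C9 has made and the share of its change in bond order that C6-O2 has made, all at the transition state. Along the path, the transition state is central in both members.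

Where does the step end? The reaction energy in electronic energy between the separate, relaxed molecules of the two sides at ωB97M-V/def2-TZVP//B3LYP-D3(BJ)/def2-SVP in the gas phase for the methoxy member, -6.9 kcal/mol, is lower than that for the bromo member, -2.7 kcal/mol.

A second pair of barriers closes the comparison: the barrier in electronic energy above the separated molecules at B3LYP-D3(BJ)/def2-SVP in the gas phase for the methoxy member, 12.6 kcal/mol, is lower than that for the bromo member, 17.6 kcal/mol.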